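The ring of atoms in which the bonds change is assembled from two molecules, and the reaction as drawn shows both: `C/[C:4](C1CC1)=[S+:5]\[O-:3].CC(=O)[C:6]#[CH:8]>>CC(=O)[C:6]1=[CH:8][O:3][S:5][C@:4]1(C)C1CC1`. As drawn, from left to right, this step is a 1,3-dipolar cycloaddition of a sulfine (a thiocarbonyl oxide) to an alkyne. The sulfine `C/[C:4](=[S+:5]\[O-:3])C1CC1` contributes the chain C4, S5, O3 to that ring. The alkyne `[CH:8]#[C:6]C(C)=O` contributes C6 and C8. At the saddle point these reacting atoms form a ring of five atoms, and the order around it is C4, S5, O3, C8, C6.

In the sulfine, C4 is joined to S5 by a double bond, and S5 is joined to O3 by a single bond. As drawn, S5 bears a positive formal charge and O3 a negative one. C4 carries a methyl group and a cyclopropyl group and has no hydrogen on it. The cyclopropyl group is a ring of three carbon atoms, attached to C4 through one of them. In the alkyne, C6 and C8 share a triple bond. C8 is the terminal carbon and carries one hydrogen. C6 carries an acetyl group, whose carbonyl carbon is bonded directly to C6.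

Two new bonds link the molecules. C4-C6 forms between the substituted carbon of the sulfine and the acetyl-bearing carbon of the alkyne. O3-C8 forms between the oxygen of the sulfine and the terminal carbon of the alkyne. C4-S5 drops to a single bond. C6-C8 drops to a double bond. S5 and O3 are drawn with a single bond between them on both sides of the arrow. Every atom of the two molecules stays in the product, `CC(=O)C1=COS[C@]1(C)C1CC1`, which as drawn bears no formal charges.

That product contains a ring of five members as drawn. C6 keeps its acetyl group and is doubly bonded to C8. C8 keeps its hydrogen and is bonded to O3. O3 is bonded to S5, and S5 to C4. C4 now has four different substituents, namely the methyl group, the cyclopropyl group, S5 and C6, and it is drawn with a defined configuration.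

Energies are electronic, at B3LYP-D3(BJ)/def2-SVP in the gas phase, counted from the complex of the two partners; how far a bond has come means the share made of its change in Wiberg bond order between the path's two ends. This step's barrier is 16.3 kcal/mol and its reaction energy -57.0 kcal/mol. The saddle point has C4-C6 at 2.79 Å (bond order 0.13) and O3-C8 at 1.74 Å (bond order 0.54). There the two forming bonds have come 30% of their way on the mean; in its class, 405 steps computed alike, the median is 30% and eight of ten lie between 28% and 31%: this step lies at that median. Cut in two at their median reaction energy, -57.5 kcal/mol, these steps stand so: the more downhill half has its saddle points at a median of 29%, the other half at 30%: within a point of each other: in this class the two halves do not part; this step is of the less downhill half. Three classes, computed alike and ordered by their median reaction energies, each with that median and, behind it, the median of how far the bonds have come at its saddle points: this step's class, 405 steps: -57.5 kcal/mol, 30%; a 1,3-dipolar cycloaddition of a nitrone to an alkene, 415 steps: -20.9 kcal/mol, 39%; a 1,5-electrocyclisation of a vinyldiazo compound to a 3H-pyrazole, 58 steps: -2.4 kcal/mol, 41%. Within 2 points of the median of this step's class: there lie eight of ten or more of its steps, and so much a next step of the class has to allow for. A basis as small as def2-SVP describes oxidised sulfur poorly. With the geometries unchanged, a better level, ωB97M-V/def2-TZVP, gives this step a barrier of 24.5 kcal/mol and a reaction energy of -48.7 kcal/mol. At ωB97M-V/def2-TZVP the median reaction energy for this step's class would be about -50 kcal/mol in place of -57.5 kcal/mol. At ωB97M-V/def2-TZVP the median reaction energy for the 1,5-electrocyclisation of a vinyldiazo compound to a 3H-pyrazole would be about -9 kcal/mol in place of -2.4 kcal/mol.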